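What happens at the atoms in this step, and what is attached to each of them?

Start from the groups on the reacting atoms in the drawing: `CC(C)c1ccc[c:6](-[c:9]2[n:8][o:7][c:3](=O)[o:1]2)c1>>CC(C)c1ccc[c:6]([N:8]=[C:9]=[O:1])c1.O=[C:3]=[O:7]`. C6 is a carbon of a benzene ring, and an isopropyl group stands on that ring meta to C6. C9, the carbon of the heterocycle joined to C6, has O1 and N8 as its other two neighbours. C3 carries O1, O7 and a carbonyl oxygen without a label. N8 and O7 are bonded to each other.

The step drawn here, read from left to right, is a loss of carbon dioxide from a dioxazolone to an isocyanate (the Lossen type).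

On the left stands one molecule, the dioxazolone `CC(C)c1ccc[c:6](-[c:9]2[n:8][o:7][c:3](=O)[o:1]2)c1`, and its heterocycle is a five-membered ring. On the right stand two molecules, the isocyanate `CC(C)c1ccc[c:6]([N:8]=[C:9]=[O:1])c1` and carbon dioxide `O=[C:3]=[O:7]`. No atom in any of the three carries a formal charge as drawn. In the isocyanate, N8 sits on the benzene ring at C6, C9 is the central carbon of the isocyanate group, and O1 is its terminal oxygen. In carbon dioxide, C3 is the central carbon, flanked by O7 and the unlabelled oxygen.

One new bond appears on the product side: C6-N8 forms. The aryl carbon C6 passes from C9 to N8, and C6-C9 breaks. N8-O7 breaks, and C3-O1 breaks as well. These two ring bonds divide the heterocycle into one fragment of N8, C9 and O1 and another of C3, O7 and the unlabelled oxygen. C9-O1 rises to a double bond, and O7-C3 rises to a double bond.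

All energies are electronic energies in the gas phase; reaction energies are differences between the separate, relaxed molecules of the two sides; the geometries come from B3LYP-D3(BJ)/def2-SVP and stay the same at both levels. From B3LYP-D3(BJ)/def2-SVP to B3LYP-D3(BJ)/def2-TZVP this step's reaction energy goes from -40.6 kcal/mol to -44.4 kcal/mol, a shift of -3.8 kcal/mol. For this class (256 counted steps), shifts run from -4.5 kcal/mol to -3.5 kcal/mol in eight cases of ten, with a median of -3.9 kcal/mol; this step is among those counted and lies inside that span. For a further step in this class, its reaction energy at B3LYP-D3(BJ)/def2-SVP less 3.9 kcal/mol stands for the one at B3LYP-D3(BJ)/def2-TZVP; the margin is 0.6 kcal/mol, that span's farthest reach from its median; that margin is on the change of level alone. Applied to this step, the rule turns -40.6 kcal/mol into -44.5 kcal/mol (less 3.9 kcal/mol); the value computed at B3LYP-D3(BJ)/def2-TZVP is -44.4 kcal/mol, a gap of 0.1 kcal/mol, inside the margin.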